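`CC(C)/[CH:3]=[S+:8]/[O-:9].Brc1ccc([CH:5]=[CH2:4])cc1`

Student: What changes among the atoms of this step, and how far apart do its two barriers stand?

Tutor: The ring of five reacting atoms, C3, S8, O9, C5 and C4, stands at the saddle point of this reaction, exo in shape: `CC(C)/[CH:3]=[S+:8]/[O-:9].Brc1ccc([CH:5]=[CH2:4])cc1>>CC(C)[C@@H:3]1[S:8][O:9][C@@H:5](c2ccc(Br)cc2)[CH2:4]1`. The step drawn here, read from left to right, is a 1,3-dipolar cycloaddition of a sulfine (a thiocarbonyl oxide) to an alkene. This sulfine has two forms, and this step starts from the one with the larger group on carbon across from the oxygen; its barrier and reaction energy count from that form alone.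

Take the sulfine `CC(C)/[CH:3]=[S+:8]/[O-:9]` as a chain of three atoms: C3 is double-bonded to S8, and S8 is bonded to O9. S8 carries a formal positive charge and O9 a formal negative charge. C3 bears one hydrogen and an isopropyl group. The alkene `[CH2:4]=[CH:5]c1ccc(Br)cc1` is a styrene: C5 bears one hydrogen and a para-bromophenyl group, and C4 is a methylene end with two hydrogens.

The two ends of the sulfine chain, C3 and O9, are the atoms that take up the two ends of the alkene. C3 is joined to the methylene end: the C3-C4 bond forms. O9 is joined to the carbon with the aryl group: the O9-C5 bond forms. C3-S8 drops to a single bond, and C4-C5 drops to a single bond.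

The product `CC(C)[C@H:3]1[CH2:4][C@H:5](c2ccc(Br)cc2)[O:9][S:8]1` holds a new ring of carbon, sulfur and oxygen with the two new bonds in it. S8 and O9 are neutral there, C3 and C5 are stereocentres, C3 bears the isopropyl group and C5 the para-bromophenyl group, and C4 is a methylene between them.

One level throughout, B3LYP-D3(BJ)/def2-SVP, geometries and harmonic frequencies included; 298.15 K, ideal gases at 1 atm each; in this class two molecules meet at the saddle point; each barrier is taken from the separated molecules. Three terms lead from the electronic barrier to the free energy of activation: zero-point energy, thermal enthalpy, and minus the temperature times the entropy, each as a change. This step's barrier goes from 6.0 kcal/mol in electronic energy to 20.3 kcal/mol in free energy: by +14.3 kcal/mol. At the saddle point the two partners travel and tumble as one body; the free motion that is lost shows in the entropy term, +13.5 kcal/mol by itself. Over 491 counted steps of the class: a median correction of +14.9 kcal/mol, +14.0 kcal/mol to +15.8 kcal/mol for four in five; this step's correction lies inside that range. An estimate for a further step of the class: its electronic barrier and 14.9 kcal/mol on top, give or take 0.9 kcal/mol; at least four counted steps in five bear that out. Checked on this step itself: 20.9 kcal/mol from the rule, 20.3 kcal/mol from the calculation, a distance of 0.6 kcal/mol, inside the margin. Oxidised sulfur needs a larger basis than def2-SVP. This step's electronic barrier is better taken from ωB97M-V/def2-TZVP, which on the same geometries gives 17.6 kcal/mol.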